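Which bonds have to be made and broken in `N#C[C:7]#[N+:4][O-:1].O=C[C:8](F)=[CH2:5]>>N#C[C:7]1=[N:4][O:1][C@:8](F)(C=O)[CH2:5]1`, and what does each reacting atom carry with it?

As drawn, from left to right, this step is a 1,3-dipolar cycloaddition of a nitrile oxide to an alkene.

Let us take the bonds one at a time. Two bonds form: C7-C5 and O1-C8. No bond breaks. Two drawn bonds change their order: C7-N4 drops from a triple to a double bond, and C5-C8 drops to a single bond. N4-O1 is drawn as a single bond on both sides.

Now look at the partners. The nitrile oxide is `N#C[C:7]#[N+:4][O-:1]`. Its reacting atoms form a chain of three: C7, N4 and O1. C7 carries a cyano group as its one substituent. N4 has a positive formal charge and O1 a negative one. The alkene is `O=C[C:8](F)=[CH2:5]`. Its two reacting carbons differ. C5 is a methylene end with two hydrogens. C8 bears a fluorine atom and a formyl group. Of the two ways to pair the ends, the drawing takes this one: the carbon end of the chain meets the methylene carbon, and the oxygen end meets the carbon with the fluorine and the formyl group.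

What is new in `N#C[C:7]1=[N:4][O:1][C@:8](F)(C=O)[CH2:5]1` is a five-membered ring of C7, N4, O1, C8 and C5, with C7-N4 as its one double bond and no formal charges. The cyano group stays on C7, and C8 now bears four different substituents: O1, C5, the fluorine and the formyl group. It is a stereocentre, drawn in one configuration.

In this class two molecules meet at the saddle point; level, geometries and harmonic frequencies: B3LYP-D3(BJ)/def2-SVP, gas phase; both barriers count from the separated molecules. Zero-point energy is what a molecule's vibrations keep at absolute zero; a barrier takes in its change from starting point to saddle point. A correction of +0.1 kcal/mol leads from 7.8 kcal/mol in electronic energy to 7.9 kcal/mol with zero-point energy. In the 1,460 reactions counted for this class the median correction is +0.8 kcal/mol, four in five from +0.2 kcal/mol to +1.2 kcal/mol. Adding 0.8 kcal/mol to the electronic barrier of each of these reactions gave the one with zero-point energy to within 0.6 kcal/mol in at least four cases in five: the margin to keep. This reaction's own sum, 8.6 kcal/mol, misses the computed 7.9 kcal/mol by 0.7 kcal/mol: outside the margin.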